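`CC(=O)c1ccc(/[N:9]=[C:5](\C)[N:7]=[N+:2]=[N-:8])cc1`

Notes to self, reading off the drawing. N9 carries an aryl ring, and that ring has an acetyl group on the carbon opposite N9. C5 carries a methyl group. C5 also carries N7, the near end of an azide group, and from N7 the chain runs on through N2, the central nitrogen, to N8, the terminal nitrogen. N9 and C5 are joined by a double bond. So the reactant is `CC(=O)c1ccc(/[N:9]=[C:5](\C)[N:7]=[N+:2]=[N-:8])cc1`: one molecule, with a carbon-nitrogen double bond and an azide group on the same carbon. Formal charges as drawn are plus on N2 and minus on N8, and the molecule is neutral overall. There is one reactant here, and everything happens inside the chain N9, C5, N7, N2, N8.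

At those atoms, N9-N8 forms, a new bond from the nitrogen bearing the aryl ring to the terminal nitrogen of the azide group, and the chain closes on itself. In the same step C5-N7 gains double-bond character, and N9-C5 and N7-N2 each drop to a single bond.

The product is `CC(=O)c1ccc(-[n:9]2[c:5](C)[n:7][n:2][n:8]2)cc1`. Its new ring has five members, four nitrogens and one carbon. Going round it, the atoms are N9, C5, N7, N2, N8, then N9 again. The formal charges of the reactant are gone from the drawing. The aryl ring stays on N9, which is now a ring nitrogen. The methyl group stays on C5, the single carbon of the ring, and C5 stands between N9 and N7. So aryl and methyl end up on neighbouring ring atoms. The acetyl group is the same in both structures.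

As drawn, this reaction is an azide-tetrazole ring closure; a card of that class is counted over 31 such reactions that we have computed ourselves, each with a path that joins its two ends; all of them start from an acetimidoyl azide. A barrier counts from the minimum at the reactant end of the path; all energies are electronic, at ωB97M-V/def2-TZVP//B3LYP-D3(BJ)/def2-SVP in the gas phase. Eight of ten barriers of the card lie between 13.7 kcal/mol and 15.7 kcal/mol; the median is 15.1 kcal/mol. Tried on its own members, each left out in turn, the median of the others misses the calculated barrier by 0.8 kcal/mol on the mean; 97% of these estimates lie within two kcal/mol. The card's estimate for this reaction, made without it, comes to 15.0 kcal/mol. The barrier from the calculation itself is 15.3 kcal/mol. Among the card's barriers this one lies inside the span that holds eight of ten. At 0.3 kcal/mol too low, the estimate's miss is smaller than the card's mean error of 0.8 kcal/mol. At the saddle point, N9-N8 measures 2.13 Å to 2.19 Å in eight of ten of the card's reactions, 2.16 Å by the card's estimate and 2.15 Å in the calculation. By how far its bonds have changed, this is an early transition state.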